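The bonds to make and break go by their labels in `C[C:6]#[N+:1][S-:8].C[C:5](C)=[N:7]C(F)(F)F>>C[C:6]1=[N:1][S:8][N:7](C(F)(F)F)[C:5]1(C)C`. The step drawn here, read from left to right, is a 1,3-dipolar cycloaddition of a nitrile sulfide to an imine. This way round is one of two ways in which these two partners could add; calculation alone does not settle which way such partners take in an experiment.

C6-C5 and S8-N7 are the two new bonds, and no bond as drawn comes apart altogether. C6-N1 is drawn triple on the left and double on the right, and C5-N7 drops to a single bond. Two molecules stand on the left. The nitrile sulfide, `C[C:6]#[N+:1][S-:8]`, has a methyl group on C6, a formal plus charge on N1 and a formal minus charge on S8, and S8 has no neighbour but N1. The imine, `C[C:5](C)=[N:7]C(F)(F)F`, carries two methyl groups on C5 and a trifluoromethyl group on N7. One neutral molecule stands on the right, `C[C:6]1=[N:1][S:8][N:7](C(F)(F)F)[C:5]1(C)C`, with a five-membered ring made of C6, N1, S8, N7 and C5. In that ring S8 is bonded to the two nitrogens N1 and N7 and carries no formal charge. N7 is bonded to S8, to C5 and to the carbon of the trifluoromethyl group. C5 is bonded to N7, to C6 and to its two methyl groups, and C6 carries its methyl group beside the ring bonds.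

By reaction energy is meant the difference between the separate, relaxed molecules of the two sides; one set of geometries, optimised at B3LYP-D3(BJ)/def2-SVP, serves both levels; electronic energies in the gas phase are used throughout. This step's reaction energy reads -26.9 kcal/mol at M06-2X/def2-TZVP and -32.0 kcal/mol at ωB97M-V/def2-TZVP; the shift is -5.1 kcal/mol. Within the class, over 69 counted steps, shifts run from -5.3 kcal/mol to -3.7 kcal/mol in eight cases of ten, with a median of -4.5 kcal/mol; not among those counted, this step lies inside that span. For a further step of this class, take 4.5 kcal/mol off its reaction energy at M06-2X/def2-TZVP to estimate the one at ωB97M-V/def2-TZVP, give or take 0.8 kcal/mol (how far the span above reaches from its median); that margin is on the change of level alone. Worked on this step, -26.9 kcal/mol less 4.5 kcal/mol makes -31.4 kcal/mol; at ωB97M-V/def2-TZVP the calculation gives -32.0 kcal/mol, a gap of 0.6 kcal/mol, inside the margin.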